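`[H]/[N:7]=[N:4]/C.N=[C:10](N)[NH2:13]>>[H]/N=[C:10](/N)[NH:7][N:4](C)[NH2:13]` is the first reaction, and `C[CH:3]=[O:5].O=[CH:6][CH2:2][OH:12]>>C[CH:3]([OH:5])[CH2:2][O:12][CH:6]=O` is the second. Between the first reaction, methyldiazene and guanidine recombining into a chain of nitrogens, and the second reaction, acetaldehyde and glycolaldehyde recombining into a formate ester, which has the higher barrier, and how does the gap between them compare in electronic energy and in free energy?

I read the first reaction the way I read any scheme on a whiteboard: what goes in, what comes out, and which atoms have changed neighbours. Methyldiazene is a small diazene, a nitrogen-nitrogen double bond with a methyl group on one end and a plain hydrogen on the other. N4 carries the methyl group and N7 carries the hydrogen. Guanidine is a carbon, C10, carrying three nitrogens: one imine nitrogen and two amino groups, and one of those amino groups is labelled N13.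

Now the bonds. N7-C10 forms, which ties the hydrogen-bearing end of the diazene to the guanidine carbon. N4-N13 forms, which ties the amino nitrogen to the methyl-bearing end. C10-N13 breaks, so N13 has left the guanidine carbon and is bonded to N4 instead. N4-N7 drops to a single bond. In the product C10 again carries three nitrogens, with N7 in the place of N13, and the imine and the other amino group on C10 are untouched. What is new is a run of three nitrogens in a row, N7, N4 and N13, with the methyl group still on N4 and an amino end at N13. The reacting atoms form a ring of four atoms at the saddle point: N7, N4, N13 and C10.

The second reaction is built from carbonyl compounds. Acetaldehyde has a methyl group on its aldehyde carbon C3, and O5 is its carbonyl oxygen. Glycolaldehyde is a short chain: the aldehyde carbon C6, then the methylene carbon C2, then the hydroxyl oxygen O12 with its hydrogen H12.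

Here three bonds form and two break. C3-C2 forms, a new carbon-carbon link between the acetaldehyde carbon and the methylene. C2-C6 breaks, so the formyl carbon C6 parts from the methylene. C6-O12 forms, and the formyl group lands on the oxygen that C2 already carried. O12-H12 breaks. O5-H12 forms, so the hydroxyl hydrogen has crossed from O12 to O5. C3-O5 drops to a single bond. In the product C3 carries the methyl group, its own hydrogen, the new hydroxyl oxygen O5 and C2, and the chain runs on through C2 and O12 to C6, the carbon of a formate ester. The reacting atoms form a ring of six atoms at the saddle point: C3, O5, H12, O12, C6 and C2.

Side by side, the drawings have a fair amount in common. All the structures are open chains, and none carries a formal charge. In each reaction a double bond ends up single and both of its atoms pick up a new partner: a nitrogen-nitrogen double bond in the first reaction, a carbon-oxygen double bond in the second. They also part ways in plenty. The ring of reacting atoms in the first reaction is three nitrogens and one carbon; in the second it is three carbons, two oxygens and a hydrogen. The first reaction cuts one bond outright and the second cuts two. Every hydrogen of the first reaction stays on the atom it started on, and in the second reaction one hydrogen changes atoms.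

Read against each other as drawn, one or more of the bonds that form or break in the second reaction end at a hydrogen atom, in the first reaction none does; both start from two molecules and end as one; the two are paired because their electronic barriers lie within 5.0 kcal/mol, their heavy atoms within three, they share no molecule and are not of one class.

All barriers here stand at ωB97M-V/def2-TZVP on geometries from B3LYP-D3(BJ)/def2-SVP in the gas phase; each barrier is counted from the separated molecules. A frequency calculation at B3LYP-D3(BJ)/def2-SVP gives the zero-point and thermal terms; the temperature is 298.15 K.

The first reaction's barrier in kcal/mol: electronic energy 71.6; with zero-point energy 72.7; enthalpy 71.7; free energy (harmonic, 1 atm) 85.1; free energy (low modes after Grimme, 1 M) 83.3.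

The second reaction's barrier in kcal/mol: electronic energy 75.4; with zero-point energy 74.4; enthalpy 73.6; free energy (harmonic, 1 atm) 86.3; free energy (low modes after Grimme, 1 M) 84.8.

Moving the standard state from 1 atm to 1 M lowers both free-energy barriers by 1.9 kcal/mol at 298.15 K (RT ln 24.46): in each reaction two molecules become one saddle point. The low modes' treatment after Grimme moves the first reaction's barrier by +0.1 and the second's by +0.4 kcal/mol in the last step, apart from the standard state.

The second reaction's barrier is the higher in both: by 3.8 kcal/mol in electronic energy and by 1.5 kcal/mol in free energy (low modes after Grimme, 1 M), a gap narrower by 2.3 kcal/mol. Zero-point energy gives +2.1, the step to enthalpy -0.2, the step to free energy +0.7 and the last step -0.3 kcal/mol to the first reaction's barrier less the second's; a plus raises the first reaction's barrier against the second's. No other step moves the gap as far as zero-point energy does; that step leads in 57 of every 100 pairs of this kind (a hydrogen at the changing bonds in one reaction alone; both from two molecules to one) chosen as this one is, computed alike, in which one step leads at all. With zero-point energy the second reaction's barrier changes by -1.0 and the first reaction's by +1.1 kcal/mol: the lower step is the second reaction's.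

In the second reaction, O12-H12 is the hydroxyl bond of glycolaldehyde, with O12 joined to C2 and H12 at the end of the chain.

Counted off the drawings, the first reaction has nine bonds to hydrogen at its start and the second eight. Above 2,500 cm-1 the first reaction has nine modes in the two separate molecules and nine at the saddle point, the second eight and seven; in both the first count equals the number of bonds to hydrogen atoms; in the second reaction one bond to hydrogen breaks, O12-H12, and one such mode is missing at the saddle point; in the first reaction none breaks and none is missing. The modes above 2,500 cm-1 move the first reaction's barrier by -0.3 and the second's by -4.2 kcal/mol: the second reaction's part is the lower; all other modes together move the first's by +1.4 and the second's by +3.2 kcal/mol. In this pair, as in 67 of 100 of its kind, the lower zero-point step is that of the reaction with a hydrogen among the atoms whose bonds form or break; here every pair of the kind is counted, whichever step leads, and only the two zero-point steps are compared. The modes above 2,500 cm-1 are the stretches of the bonds to hydrogen; in the second reaction the hydrogen whose bond breaks has no such stretch at the saddle point, and that stretch's zero-point energy comes off the barrier; the modes above 2,500 cm-1 put 3.9 kcal/mol between the two zero-point steps, and all other modes together close 1.8 kcal/mol of that gap again.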